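Student: In this step, which groups sit at the reacting atoms, and which bonds are new?

Tutor: Begin with the groups in the drawing: `N#C[C:7]1=[CH:6][CH:5]=[CH:9]C1.COC[C:3](C)=[S:4]>>COC[C@@:3]1(C)[C@H:9]2C[C@:7](C#N)([CH:6]=[CH:5]2)[S:4]1`. The step drawn here, read from left to right, is a hetero-Diels-Alder reaction of a diene with a thiocarbonyl compound.

On the left stand two molecules. One is a five-membered carbon ring with double bonds between C7 and C6 and between C5 and C9. C7 and C9 are the ends of its diene. A cyano group sits on C7, a hydrogen sits on C9, and an unlabelled ring methylene links the two. The other molecule is the thiocarbonyl compound: C3 is double-bonded to S4 and carries a methyl group and a methoxymethyl group.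

On the right stands one bicyclic molecule. C9-C3 forms, and C7-S4 forms. C3-S4 drops to a single bond, as do C9-C5 and C6-C7, while C5-C6 rises to a double bond. A new six-membered ring runs through C3, S4, C7, C6, C5 and C9, and the methylene bridges C7 and C9 across it. The product is drawn with C3, C7 and C9 as stereocentres.

A reaction energy is the difference between the separate, relaxed molecules of the two sides; the two levels differ in how the energy is computed, not in the structures: the geometries are those of B3LYP-D3(BJ)/def2-SVP; all energies are electronic energies in the gas phase. This step's reaction energy is -21.7 kcal/mol at B3LYP-D3(BJ)/def2-SVP and -25.8 kcal/mol at ωB97M-V/def2-TZVP, a shift of -4.1 kcal/mol. Over 160 counted steps of this class, the shift has a median of -3.8 kcal/mol, eight of ten from -5.9 kcal/mol to -1.6 kcal/mol; not among those counted, this step lies inside that span. For a further step in this class, take 3.8 kcal/mol off its reaction energy at B3LYP-D3(BJ)/def2-SVP to estimate the one at ωB97M-V/def2-TZVP; 2.2 kcal/mol is the margin, that span's farthest reach from its median; it is the shift's spread that the margin measures: how near either level comes to the true value is another matter; the margin, 2.2 kcal/mol, is more than half of the median's 3.8 kcal/mol: the rule tells which way the reaction energy shifts rather than by how much. On this step: -21.7 kcal/mol less 3.8 kcal/mol gives -25.5 kcal/mol; the calculation at ωB97M-V/def2-TZVP has -25.8 kcal/mol; the two values lie 0.3 kcal/mol apart, inside the margin; taken over unchanged, the value at B3LYP-D3(BJ)/def2-SVP would lie 4.1 kcal/mol from the one at ωB97M-V/def2-TZVP.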